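How close can someone get to the barrier and the transition state of this step with only the structures to go on?

Start with what the forecaster could see: the two structures, the bonds that change, the level, the medium and the question. It could see no number from the calculation. The step as drawn is `CC[C:3](/[CH:6]=[CH:8]\C)=[O:2].C[CH:5]=[CH2:4]>>CC[C:3]1=[CH:6][C@@H:8](C)[CH2:4][C@@H:5](C)[O:2]1`. The step drawn here, read from left to right, is a hetero-Diels-Alder reaction of a heterodiene with an alkene. Partner A is `C/[CH:8]=[CH:6]\[C:3](=[O:2])CC`, which bears O2, C3, C6 and C8, and partner B is `[CH2:4]=[CH:5]C`, which bears C4 and C5.

Read the drawing atom by atom. In partner A, O2 is double-bonded to C3, which also bears an ethyl group. C3 is joined to C6, and C6 is double-bonded to C8, which carries a methyl group. In partner B, C4 is a methylene end, double-bonded to C5, which carries the other methyl group. Two bonds form, C8-C4 and O2-C5, and a ring of six atoms closes in the product. C6-C3 rises to a double bond, while C8-C6, C3-O2 and C4-C5 each drop to a single bond.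

Now the forecaster's reasoning. The forecaster reasoned that partner A would be the electron-poor side, and it expected partner B to be mildly electron-rich. The forecaster reasoned that C4 would be the nucleophilic end of partner B, and that it should engage the electrophilic C8. The forecaster expected C8-C4 to be distinctly further along at the transition state than O2-C5. The forecaster expected the methyl group on C5 to keep O2-C5 long and loosely engaged. The forecaster reasoned that neither partner would bring a strong polarization to lower the barrier, and it judged the step to be fairly demanding. The forecaster judged the bond formation averaged over both bonds to be intermediate, and it concluded that the transition state would be central.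

Let us go through the calculation in the same spirit. The path runs in one stage, and its saddle point has a single imaginary frequency of 494i cm-1. C8-C4 makes up 73% of the stretching of the two forming bonds in the imaginary mode, and O2-C5 makes up 27% of the stretching of the two forming bonds in the imaginary mode.

Take the carbon-carbon contact. The optimised transition state has C8-C4 measuring 2.04 Å at the transition state. The forecast of 2.05 Å for C8-C4 turned out 0.01 Å too long, which counts as a hit.

Now the carbon-oxygen contact. The transition state has O2-C5 measuring 2.19 Å. The forecast of 2.60 Å for O2-C5 turned out 0.41 Å too long. The yardstick for both comes from the ring, with C8-C4 measuring 1.54 Å at the product end of the path and O2-C5 measuring 1.43 Å.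

How far have the bonds come? Charges are IAO charges and bond orders are Wiberg bond orders in the IAO basis, at B3LYP-D3(BJ)/def2-SVP. The transition state has a C8-C4 bond order of 0.47 at the transition state and an O2-C5 bond order of 0.27. It also has a C6-C3 bond order of 1.36 and a C8-C6 bond order of 1.35, along with a C3-O2 bond order of 1.48 and a C4-C5 bond order of 1.46. C8-C4 has made 48% of its change in bond order, and O2-C5 has made 30% of its change in bond order. C8-C4 is further along than O2-C5 at the transition state. On average the two forming bonds stand at 39% of their change in bond order at the transition state. The blind forecast that the transition state would be central does not hold: this is an early transition state.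

What passes between the partners at that point? Partner B has given up 0.18 e of charge at the transition state, and partner A has taken up 0.18 e of charge at the transition state. And the orbitals of the separate partners? The gap from the HOMO of partner A to the LUMO of partner B at B3LYP-D3(BJ)/def2-SVP, 7.1 eV, is larger than the gap from the HOMO of partner B to the LUMO of partner A at B3LYP-D3(BJ)/def2-SVP, 5.5 eV.

Next comes the cost of reaching that geometry. The setting, unless another is named: electronic energy, ωB97M-V/def2-TZVP//B3LYP-D3(BJ)/def2-SVP, the gas phase, with a barrier measured from the separated molecules. The electronic distortion energy of partner B at B3LYP-D3(BJ)/def2-SVP in the gas phase, 9.7 kcal/mol, is smaller than that of partner A, 24.3 kcal/mol. Against that stands an electronic interaction energy of -13.5 kcal/mol between the two distorted partners at the transition state at B3LYP-D3(BJ)/def2-SVP in the gas phase.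

The two ends of the step are separated by a -31.7 kcal/mol reaction energy in electronic energy between the separate, relaxed molecules of the two sides at ωB97M-V/def2-TZVP//B3LYP-D3(BJ)/def2-SVP in the gas phase.

Now the height of the climb, for which the calculation offers two figures. One is a barrier that comes to 20.4 kcal/mol in electronic energy above the separated molecules at B3LYP-D3(BJ)/def2-SVP in the gas phase. The other is a barrier that comes to 26.6 kcal/mol in electronic energy above the separated molecules at ωB97M-V/def2-TZVP//B3LYP-D3(BJ)/def2-SVP in the gas phase. The blind forecast of 28.5 kcal/mol for the barrier in electronic energy above the separated molecules at ωB97M-V/def2-TZVP//B3LYP-D3(BJ)/def2-SVP in the gas phase turned out 1.9 kcal/mol too high, which counts as a hit.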